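`N#C[C:3]1=[CH:7][CH2:2][S:9](=O)(=O)[CH2:1][CH:5]=[CH:6]1>>N#C/[C:3]([CH:7]=[CH2:2])=[CH:6]/[CH:5]=[CH2:1].O=[S:9]=O`

`C[C:3]1=[CH:7][CH2:2][S:9](=O)(=O)[CH2:1][CH:5]=[CH:6]1>>C/[C:3]([CH:7]=[CH2:2])=[CH:6]/[CH:5]=[CH2:1].O=[S:9]=O`

Taken from left to right as drawn, the one reaction is a cheletropic loss of sulfur dioxide from a 2,7-dihydrothiepine 1,1-dioxide to a hexa-1,3,5-triene whose middle double bond is cis along the chain and so is the other.

Lay the two drawings side by side and one thing differs: the group on C3, a cyano group in the cyano member and a methyl group in the methyl member. To the left of each arrow stands one molecule, a seven-membered ring whose sulfur atom carries two oxygens. To the right stand two molecules: sulfur dioxide and an open-chain triene that bears the group. The change to the skeleton is the same in both members. C2-S9 and C1-S9 break, which opens the ring and frees the sulfur dioxide. No pair of atoms is newly joined on the right. C2-C7, C3-C6 and C5-C1 each rise to a double bond, and C7-C3 and C6-C5 each drop to a single bond. On the left-hand side the group stands on C3, a ring carbon at one end of the C7-C3 double bond. On the right-hand side it stands on C3 at one end of the C3-C6 double bond, inside the chain. On each side, then, it sits directly on an atom whose bonds change. Sulfur is attached to neither C3 nor its neighbours: C7 lies between C3 and C2, and C6 and C5 lie between C3 and C1.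

Both reaction energies are defined alike: the difference between the separate, relaxed molecules of the two sides, with the left-hand side subtracted; lower means more negative or less positive, and a lower member is named only where the two differ by more than 1.0 kcal/mol; neither kind of energy has structures of its own: structures and harmonic frequencies are those of B3LYP-D3(BJ)/def2-SVP; what is compared throughout is the reaction energy at B3LYP-D3(BJ)/def2-SVP in the gas phase; free energy is meant at 298.15 K, with each molecule as an ideal gas at 1 atm; two product molecules have more free motion than the one reactant had, and only the free energy counts that gain of entropy.

The cyano member's reaction energy in electronic energy amounts to 8.8 kcal/mol, the methyl member's to 12.1 kcal/mol, so that the cyano member lies 3.3 kcal/mol lower.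

In free energy, -8.9 kcal/mol is computed as the reaction energy of the cyano member, -5.5 kcal/mol as that of the methyl member, so that the cyano member lies 3.4 kcal/mol lower.

On paper, the methyl member's reaction forwards and the cyano member's backwards add up to an exchange, whose energy is the methyl member's reaction energy less the cyano member's.

Between electronic energy and free energy the shifts in reaction energy are -17.7 kcal/mol for the cyano member, -17.6 kcal/mol for the methyl member; the difference between the two changes by 0.1 kcal/mol, from +3.3 kcal/mol to +3.4 kcal/mol.

For this class the count runs over 128 pairs, which draw on 92 reactions: signs aside, the median is 17.9 kcal/mol for a reaction energy's shift and 0.3 kcal/mol for a difference's change, and 0.7 kcal/mol bounds the change in eight pairs out of ten; a lower member can be named in electronic energy in 82 pairs: in free energy the same member is lower in 75, the other in none, and the call is too close in 7; this pair is part of that count.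

If a further pair from the class is to be judged, the difference in electronic energy is kept as the estimate in free energy, with 0.7 kcal/mol either way covering eight cases out of ten; of the 82 ranked pairs the ranking survives in 75; for a single reaction energy the median shift is 17.9 kcal/mol, two times the difference's 0.3 kcal/mol or more; what is measured is the change of the kind of energy, not the error of the harmonic treatment.

In this pair the difference changes by 0.1 kcal/mol, within the rule's 0.7 kcal/mol; in electronic energy as in free energy, the lower reaction energy belongs to the cyano member.

How often such an estimate holds was counted on some computed cases of the class; for further cases it may hold less often.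

The electronic reaction energies are better taken from ωB97M-V/def2-TZVP, which on the same geometries gives +17.0 kcal/mol for the cyano member and +20.7 kcal/mol for the methyl member. In free energy that makes +3.1 kcal/mol for the methyl member, which is uphill, not downhill.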